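Which bonds change in the step `COC(OC)OC(=O)[N:5]=[S@:6](C)[CH2:9][CH3:3]>>[CH2:3]=[CH2:9].COC(OC)OC(=O)[NH:5][S:6]C`, and which molecules stand on its two sides? H3-N5 has to form, while H3-C3 and C9-S6 have to break. The step drawn here, read from left to right, is a syn elimination of a sulfilimine over five centres, the nitrogen taking the beta hydrogen, giving an alkene and a sulfenamide. The reactant `[CH3:3][CH2:9][S@@:6](C)=[N:5]C(=O)OC(OC)OC` is the sulfilimine, whose sulfur S6 carries three partners: a methyl group, an ethyl group attached through its methylene carbon C9, and the nitrogen N5, joined to S6 by a bond drawn double. C3 is the methyl carbon of that ethyl group, and H3 is one of its three hydrogens. Besides S6, N5 bears a carbonyl carbon, which is also bonded to an oxygen; that oxygen leads to a carbon carrying one hydrogen and two methoxy groups. S6 is drawn as a stereocentre. Two molecules stand on the product side. One is ethene, `[CH2:3]=[CH2:9]`, made of C3 and C9 with their hydrogens. C3-C9 rises to a double bond. The other is the sulfenamide `COC(OC)OC(=O)[NH:5][S:6]C`, in which N5 carries the former H3, the carbonyl carbon and S6, the nitrogen-sulfur bond now being drawn single. S6 there has two partners, its methyl group and N5. All energies are electronic energies in the gas phase; both levels are run on one set of geometries, from B3LYP-D3(BJ)/def2-SVP; reaction energies are differences between the separate, relaxed molecules of the two sides. This step's reaction energy is -10.9 kcal/mol at B3LYP/def2-SVP and -5.0 kcal/mol at B3LYP-D3(BJ)/def2-SVP; the shift is +5.9 kcal/mol. For this class (95 counted steps), the same change of level shifts the reaction energy by +6.2 kcal/mol in the median, by +5.5 kcal/mol to +9.0 kcal/mol in eight of ten; this step is among those counted and lies inside that span. Given a further step of the class, add 6.2 kcal/mol to the value at B3LYP/def2-SVP, and the result estimates that step's reaction energy at B3LYP-D3(BJ)/def2-SVP; 2.8 kcal/mol is the margin (how far that span reaches from its median); that margin is on the change of level alone. Worked on this step, -10.9 kcal/mol plus 6.2 kcal/mol makes -4.7 kcal/mol, where B3LYP-D3(BJ)/def2-SVP gives -5.0 kcal/mol; the two values lie 0.3 kcal/mol apart, inside the margin; taken over unchanged, the value at B3LYP/def2-SVP would lie 5.9 kcal/mol from the one at B3LYP-D3(BJ)/def2-SVP.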